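`[O:3]=[CH2:2].[NH2:6][NH2:5]`

Look at the two molecules with me, and begin where the forecaster began. The forecaster pictured a ring in which two hydrogens leave the nitrogens and cross to the carbonyl group in one motion. It reasoned that H5 would travel to O3 much like a proton, while H6 would travel to C2 much like a hydride.

What can you read off the drawing yourself? The reaction is `[O:3]=[CH2:2].[NH2:6][NH2:5]>>[CH3:2][OH:3].[H]/[N:6]=[N:5]\[H]`. C2-H6 forms and O3-H5 forms. H6-N6 breaks and H5-N5 breaks. N5-N6 rises to a double bond, and C2-O3 drops to a single bond. The products are `[CH3:2][OH:3]` and `[H]/[N:6]=[N:5]\[H]`. The reacting atoms H5, N5, N6, H6, C2 and O3 close a ring of six atoms at the transition state. For the names used from now on, partner A is `[NH2:6][NH2:5]`, which bears H5, N5, N6 and H6, and partner B is `[CH2:2]=[O:3]`, which bears C2 and O3.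

How high did the forecaster think the barrier would be? The forecaster argued that taking two hydrogens off the nitrogens should cost a good deal of energy, and that adding them to the carbonyl group should give back an amount of like size. It reasoned that the barrier would be set mainly by the hydride-like transfer to carbon, which would have to happen while the proton-like transfer to oxygen goes on in the same ring. With no catalyst and a weak hydride source, the forecaster expected a demanding climb.

And where on the path would the saddle point lie? The forecaster reasoned that two halves pulling against each other should leave the step nearly balanced in energy, so it expected a central transition state with both hydrogens roughly midway. It thought the transfer to oxygen would run slightly ahead of the transfer to carbon. On that reasoning O3-H5 should already be fairly short, and H6-N6 should be stretched but still within reach of its nitrogen.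

Now turn to the optimised structure, and take the geometry of the ring as your starting point. What separates H5 from the oxygen? The saddle point has an O3-H5 distance of 1.32 Å at the transition state, set against an O3-H5 distance of 0.97 Å at the product end of the path. On this bond, the blind forecast of 1.20 Å for O3-H5 at the transition state is 0.12 Å shorter than the calculated value and counts as a hit. Move across the ring to the other hydrogen. There the calculation finds an H6-N6 distance of 1.42 Å, where the same bond has an H6-N6 distance of 1.02 Å at the reactant end of the path. The blind forecast of 1.30 Å for H6-N6 at the transition state is 0.12 Å shorter than the calculated value and counts as a hit.

Next you want the height of the climb, and for that you need a convention: what follows is electronic energy at ωB97M-V/def2-TZVP on geometries from B3LYP-D3(BJ)/def2-SVP in the gas phase wherever nothing else is named, with each barrier counted from the separated molecules. The two molecules reach the ring over a barrier in electronic energy above the separated molecules at ωB97M-V/def2-TZVP//B3LYP-D3(BJ)/def2-SVP in the gas phase that comes to 42.0 kcal/mol. For the height, then, the blind forecast of 38.0 kcal/mol for the barrier in electronic energy above the separated molecules at ωB97M-V/def2-TZVP//B3LYP-D3(BJ)/def2-SVP in the gas phase lies 4.0 kcal/mol under the calculated value.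

One question is left: how far along is the ring as a whole? To speak of that you need one more definition: charges are IAO charges and bond orders are Wiberg bond orders in the IAO basis, at B3LYP-D3(BJ)/def2-SVP. Counted that way, the four forming and breaking bonds have made 50% of their change in bond order on average at the transition state. Concerning the place of the saddle point on the path, the blind forecast that the transition state would be central holds: the saddle point is central.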